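Draw the two four-membered lactones side by side: `O=[C:3]1[CH2:4][C@H:5](c2ccncc2)[O:6]1` and `CC(C)(C)[C@@H:5]1[CH2:4][C:3](=O)[O:6]1`. C3 is the carbonyl carbon, C4 the ring methylene, O6 the ring oxygen, and C5 carries the group: a 4-pyridyl ring in one, a tert-butyl group in the other. Apart from that group and the handedness at C5, the two rings are drawn alike. The 4-pyridyl member is drawn as `O=[C:3]1[CH2:4][C@H:5](c2ccncc2)[O:6]1>>O=[C:3]=[O:6].c1cc([CH:5]=[CH2:4])ccn1`. In both members C4-C3 breaks and C5-O6 breaks, giving carbon dioxide and an alkene. C4-C5 rises to a double bond, and so does C3-O6. The changed group sits directly on C5, an atom that loses a bond.

The forecaster pictured positive charge on C5 at the transition state. It reasoned that the 4-pyridyl ring would spread that charge over its pi system, and that the forming double bond would gain conjugation with the ring. The tert-butyl group was thought to give weaker help from its methyls. The forecaster expected the 4-pyridyl member to have the lower barrier. It expected a moderate gap, since the electron-poor ring would trim that advantage.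

Barriers are counted from the reactant at its lowest located minimum; unless something else is named they are given in electronic energy, in the gas phase, at ωB97M-V/def2-TZVP//B3LYP-D3(BJ)/def2-SVP. On the order of the two members, the blind forecast that the 4-pyridyl member would have the lower barrier does not hold: the barrier in electronic energy above the reactant at its lowest located minimum at ωB97M-V/def2-TZVP//B3LYP-D3(BJ)/def2-SVP in the gas phase for the tert-butyl member, 40.8 kcal/mol, is lower than that for the 4-pyridyl member, 42.0 kcal/mol. The blind forecast of 3.0 kcal/mol for the gap by which the 4-pyridyl member would lie below the other, both barriers taken in electronic energy above the reactant at its lowest located minimum at ωB97M-V/def2-TZVP//B3LYP-D3(BJ)/def2-SVP in the gas phase, came out 4.2 kcal/mol too large. Going from one member to the other, the barrier in electronic energy above the reactant at its lowest located minimum at ωB97M-V/def2-TZVP//B3LYP-D3(BJ)/def2-SVP in the gas phase of the tert-butyl member lies 1.2 kcal/mol below that of the 4-pyridyl member.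

Now the transition states, one bond at a time. The bond orders are of Wiberg's kind, in the IAO basis, at B3LYP-D3(BJ)/def2-SVP. The group sits on C5. The next bond to ask about is C5-O6, and then its partner C4-C3. The optimised structures show lengths of 1.75 Å for C4-C3 and 2.20 Å for C5-O6 at the transition state of the 4-pyridyl member, and lengths of 1.78 Å for C4-C3 and 2.17 Å for C5-O6 at the transition state of the tert-butyl member. The two members are about the same in the C5-O6 distance and the mean share of their change in bond order that the two breaking bonds have made, all at the transition state.

Within each member, the two breaking bonds can be set against each other. At the transition state of the 4-pyridyl member, C5-O6 is further along than C4-C3, and C5-O6 is further along than C4-C3 at the transition state of the tert-butyl member. For how evenly the two bonds change, the calculation has a synchronicity of 0.63 at the transition state of the 4-pyridyl member and a synchronicity of 0.68 at the transition state of the tert-butyl member. As for the place of the saddle point on the path, the transition state is central in both members.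

At the end of the step, with carbon dioxide gone, the reaction energy in electronic energy between the separate, relaxed molecules of the two sides at ωB97M-V/def2-TZVP//B3LYP-D3(BJ)/def2-SVP in the gas phase for the 4-pyridyl member, -10.2 kcal/mol, is lower than that for the tert-butyl member, -5.7 kcal/mol. The method that made the structures has its own pair of barriers: the barrier in electronic energy above the reactant at its lowest located minimum at B3LYP-D3(BJ)/def2-SVP in the gas phase for the 4-pyridyl member, 35.2 kcal/mol, is lower than that for the tert-butyl member, 36.3 kcal/mol.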